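The methoxy member: `CO[C-:4]([CH:5]=[CH2:1])[N+:3]#[C:9]C>>CO[C:4]1=[CH:5][CH2:1][C:9](C)=[N:3]1`. The ethyl member: `CC[C-:4]([CH:5]=[CH2:1])[N+:3]#[C:9]C>>CC[C:4]1=[CH:5][CH2:1][C:9](C)=[N:3]1`. The pair shown is made of two reactions of a single class: from left to right as drawn, a 1,5-electrocyclisation of a C-vinyl nitrile ylide each time.

The single change between the two structures is the group on C4: a methoxy group in the methoxy member, an ethyl group in the ethyl member. Each left-hand side is an open chain in which C4 carries a formal negative charge and a vinyl group made of C5 and C1, and N3 carries a formal positive charge and a triple bond. Each right-hand side is a neutral five-membered ring with one nitrogen. Its ring atoms run C4, C5, C1, C9, N3. The new bond is C9-C1, and no link between two atoms is gone. C4-C5 rises to a double bond, C5-C1 drops to a single bond, and the nitrogen-carbon triple bond of the left-hand side stands as a double bond on the right-hand side. On each side the changed group sits directly on C4, an atom whose bonds change. N3 lies between C4 and C9, and C5 between C4 and C1.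

The same structures, optimised at B3LYP-D3(BJ)/def2-SVP, are used for both kinds of energy, and the harmonic frequencies come from that level; neither the level nor the medium changes: each number is a reaction energy at B3LYP-D3(BJ)/def2-SVP in the gas phase; one definition serves both members: right-hand side less left-hand side, taken between the reactant and the product, each at its lowest located minimum; lower means further towards the negative; at 1.0 kcal/mol or less apart, two reaction energies are too close to call; the conditions behind a free energy are an ideal gas at 1 atm for each molecule, and 298.15 K. In electronic energy the methoxy member shows a reaction energy of -45.8 kcal/mol, the ethyl member one of -42.4 kcal/mol: a difference of 3.4 kcal/mol, and the methoxy member lies lower. In free energy the reaction energy of the methoxy member is -41.8 kcal/mol and that of the ethyl member -39.3 kcal/mol; the methoxy member's reaction energy is the lower of the two, by 2.5 kcal/mol. The difference, the ethyl member's reaction energy less the methoxy member's, is itself a reaction energy: that of a formal exchange, the ethyl member's reaction run forwards and the methoxy member's run backwards. Between electronic energy and free energy the shifts in reaction energy are +4.0 kcal/mol for the methoxy member, +3.1 kcal/mol for the ethyl member; that takes the difference from +3.4 kcal/mol to +2.5 kcal/mol: a change of 0.9 kcal/mol. In this class, where 112 pairs of 98 reactions are counted, signs aside, the median is 3.9 kcal/mol for a reaction energy's shift and 0.6 kcal/mol for a difference's change, and 1.1 kcal/mol bounds the change in eight pairs out of ten; for the 81 pairs that can be ranked in electronic energy, the ranking in free energy is the same in 78, reversed in none and too close to call in 3; that count includes this pair. If a further pair from the class is to be judged, the difference in electronic energy serves as the estimate in free energy, to within 1.1 kcal/mol eight times out of ten; in 78 of the 81 ranked pairs the lower member stays the same; single reaction energies are shifted at least twice as much, 3.9 kcal/mol against 0.6 kcal/mol in the median; the accuracy of the harmonic treatment is not what these counts test. Held against that rule, this pair's difference changes by 0.9 kcal/mol, within the rule's 1.1 kcal/mol; in electronic energy as in free energy, the lower reaction energy belongs to the methoxy member.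

How often such an estimate holds was counted on some computed cases of the class; for further cases it may hold less often.

With the geometries unchanged, a better level, ωB97M-V/def2-TZVP, gives electronic reaction energies of -54.4 kcal/mol for the methoxy member and -51.8 kcal/mol for the ethyl member.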